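The reactant `C[B:1](C)[CH2:4]/[CH:6]=[CH:8]/c1ccc(Br)cc1` is an allylic borane: B1 carries two methyl groups, and its third substituent is the methylene carbon C4. C4 is joined to C6, C6 is joined by a double bond to C8, and C8 bears a para-bromophenyl group. C6 and C8 each hold one hydrogen, and the two carbon substituents of the alkene are drawn trans across the double bond. Boron is three-coordinate and neutral, and no formal charge appears anywhere in the drawing.

What stands at the other end of the arrow? The product is `C[B:1](C)[C@@H:8](c1ccc(Br)cc1)[CH:6]=[CH2:4]`. B1 still carries its two methyl groups, but its third substituent is now C8, which also holds the para-bromophenyl group, one hydrogen and C6. C6 is joined by a double bond to C4, and C4 is a terminal methylene. Boron has therefore exchanged one end of the three-carbon chain for the other, and the two structures are isomers, with nothing added and nothing removed.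

Setting the two drawings side by side gives the list of changes. B1-C8 forms and B1-C4 breaks. C4-C6 rises to a double bond and C6-C8 drops to a single bond. C6 keeps its hydrogen and stays bonded to both C4 and C8 on either side of the arrow, so it is the middle of the chain. C8 has three neighbours in the reactant and four in the product: hydrogen, C6, B1 and a ring carbon. These four substituents are all different, so C8 is a stereocentre in the product as drawn, and the reactant has none. No bond to the methyl groups or to the bromine changes, and boron has three substituents on both sides.

How high is the saddle point between these two structures? No structure was relaxed in a solvent: each number there rests on single points at the gas-phase geometries and is set against the gas phase; energies are electronic, at B3LYP-D3(BJ)/def2-SVP, the barrier counted from the minimum at the reactant end of the path; 0.5 kcal/mol or less counts as about the same. The calculation gives this exchange at boron a barrier of 16.3 kcal/mol in the gas phase. With the conductor-like model, acetonitrile lowers the barrier by 0.7 kcal/mol; toluene lowers it by 0.4 kcal/mol: the second counts as about the same as in the gas phase. With SMD, acetonitrile lowers the barrier by 0.7 kcal/mol; toluene leaves it unchanged to the tenth of a kcal/mol: the second counts as about the same as in the gas phase. Which of the two continuum models is used, the conductor-like one or SMD, moves the barrier by no more than 0.5 kcal/mol for either solvent. The charges are IAO charges. The labelled atoms are B1 and the chain carbons C4, C6 and C8, where B1-C8 forms, B1-C4 breaks, C4-C6 rises to a double bond and C6-C8 drops to a single bond. The labelled atoms bear 0.23 e less charge, whatever its sign, at the transition state than at the reactant end of the path. Of every 100 steps computed alike whose labelled atoms bear over 0.10 e less charge, signs aside, at the transition state, acetonitrile in the conductor-like model lowers the barrier in 31, leaves it about the same in 35 and raises it in 34: this step is one of the 31 with the lower barrier; in SMD acetonitrile lowers this step's barrier.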